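Two bonds are at issue in `C[C@@:1]1([C:4](=O)c2ccccc2)[CH:9]=[CH:6][CH:5]=[CH:2]1>>C[C:1]1=[CH:2][CH:5]=[CH:6][C@H:9]1[C:4](=O)c1ccccc1`: C4-C9 has to be made and C4-C1 has to be broken. The step drawn here, read from left to right, is a [1,5]-sigmatropic shift of an acyl group around a cyclopentadiene ring.

The reactant is a cyclopentadiene: a five-membered carbon ring with two carbon-carbon double bonds and one saturated ring carbon. That saturated carbon is C1, and it stands in the ring between C2 and C9. C1 carries two groups outside the ring, a methyl group and a benzoyl group. C4 is the carbonyl carbon of the benzoyl group, and it bears the oxygen and the phenyl ring besides its bond to C1. The ring double bonds of the reactant are C9-C6 and C5-C2, linked through the single bond C6-C5. C2, C5, C6 and C9 each bear one hydrogen.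

C4 is the atom that changes partner: C4-C1 breaks and C4-C9 forms, so the benzoyl group passes from C1 to its ring neighbour C9. In the same step, C9-C6 drops to a single bond, C5-C2 drops to a single bond, C1-C2 rises to a double bond and C6-C5 rises to a double bond. The oxygen and the phenyl ring remain on C4 through the step, and the methyl group remains on C1.

The ring double bonds of the product are C1-C2 and C6-C5. Its saturated ring carbon is now C9, which bears a hydrogen and the benzoyl group, while C1 bears the methyl group alone outside the ring.

On geometries from B3LYP-D3(BJ)/def2-SVP throughout: electronic energies in the gas phase, with barriers from the reactant at its lowest located minimum. -0.3 kcal/mol: by so much this step's barrier moves from B3LYP/def2-SVP, 20.9 kcal/mol, to B3LYP-D3(BJ)/def2-SVP, 20.6 kcal/mol. Its class, 136 steps computed alike, has a median of +0.4 kcal/mol for that change, with eight of ten from -0.3 kcal/mol to +1.2 kcal/mol: this step lies at the lower edge of that span. Between B3LYP/def2-SVP and B3LYP-D3(BJ)/def2-SVP the class's median move is small, +0.4 kcal/mol: on a next step of this class computed alike it is the allowance that counts: 0.8 kcal/mol around the barrier at B3LYP/def2-SVP with the median added, as in eight of ten or more of these steps. On this step itself 20.9 kcal/mol with the median added gives 21.3 kcal/mol, 0.7 kcal/mol from the 20.6 kcal/mol at B3LYP-D3(BJ)/def2-SVP: within that allowance; with nothing added the two barriers lie 0.3 kcal/mol apart; this step is one of the 136 steps counted.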